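`C[N-:1][N+:9]#[C:2]C(F)(F)F.C[C:3]#[C:8]C=O`

The forecaster reasoned at first sight that C2 was the electrophilic end of the dipole and N1 its nucleophilic end. I pause there and read what is drawn. As drawn, from left to right, this step is a 1,3-dipolar cycloaddition of a nitrile imine to an alkyne. Partner A is `C[N-:1][N+:9]#[C:2]C(F)(F)F`, which bears N1, C2 and N9, and partner B is `C[C:3]#[C:8]C=O`, which bears C3 and C8. N1 carries a methyl group. C2 carries the trifluoromethyl group. C3 carries a methyl group, and C8 carries the aldehyde. Two bonds must form: C2-C3 and N1-C8. The ring that closes has five atoms. Those two bonds are what I will watch.

Back to the forecaster's argument. The forecaster reasoned that the trifluoromethyl group sharpened the electrophilic character of C2. It mistakenly thought that the aldehyde made C8 the electron-poor carbon and C3 the relatively electron-rich one, when in fact the aldehyde makes the far carbon, C3, the electron-poor one. In the forecaster's view C2 should reach toward C3 first, and N1-C8 should lag. The forecaster expected C2-C3 to be clearly the shorter forming bond at the transition state, and it expected N1-C8 to stay long. The forecaster judged both partners electron-poor. From its mistaken view of C3 as the relatively electron-rich carbon, it reasoned that the pairing of C2 with C3 kept the preferred polarity. The forecaster judged the mismatch partial. It inferred its figure for the barrier above the complex from that partial mismatch. The forecaster concluded that the transition state should be central. One bond should be advanced and the other still long, it reasoned.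

Now I go to the calculation. How many stages does the path have? The path has a single stage, and its saddle point has a single imaginary frequency of 303i cm-1. I look at the motion across that saddle point. Of the stretching of the two forming bonds in the imaginary mode, C2-C3 makes up 80%.

Next I take the distances one at a time. The calculation places the first forming bond at a C2-C3 distance of 2.21 Å at the transition state. The forecast of 2.15 Å for C2-C3 was 0.06 Å too short, which counts as a hit. The optimised structure also has an N1-C8 distance of 2.67 Å. On this second distance, the forecast of 2.55 Å for N1-C8 was 0.12 Å too short, which counts as a hit. For scale, I set beside them a C2-C3 distance of 1.41 Å at the product end of the path and an N1-C8 distance of 1.38 Å.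

I turn to bond orders now. Bond orders are Wiberg bond orders in the IAO basis and charges are IAO charges, at B3LYP-D3(BJ)/def2-SVP. The saddle point has C2-C3 with a bond order of 0.28 at the transition state and N1-C8 with a bond order of 0.12. The three bonds of the old skeleton stand at N9-N1 with a bond order of 1.58, C2-N9 with a bond order of 2.00 and C3-C8 with a bond order of 2.47. Along the path N1-C8 lags behind C2-C3. I also note a synchronicity of 0.64 at the transition state. How far has each forming bond come? C2-C3 stands at 20% of its change in bond order at the transition state, and N1-C8 stands at 9% of its change in bond order. The two forming bonds have made 15% of their change in bond order on average. The blind forecast that the transition state would be central does not hold: this is an early transition state.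

Energies remain, and I need their convention. Unless something else is named, an energy here is an electronic energy at PBE0-D3(BJ)/def2-TZVP on geometries from B3LYP-D3(BJ)/def2-SVP in the gas phase, and a barrier is counted from the complex of the two partners. What does reaching the saddle point cost each molecule? The bill opens with 8.3 kcal/mol of electronic energy to distort partner A into its transition-state shape at B3LYP-D3(BJ)/def2-SVP in the gas phase. Next comes 6.3 kcal/mol of electronic energy to distort partner B into its transition-state shape at B3LYP-D3(BJ)/def2-SVP in the gas phase. Against those stands an electronic interaction energy of -16.1 kcal/mol between the two distorted partners at the transition state at B3LYP-D3(BJ)/def2-SVP in the gas phase. The step as a whole ends with a reaction energy in electronic energy between the minima at the two ends of the path at PBE0-D3(BJ)/def2-TZVP//B3LYP-D3(BJ)/def2-SVP in the gas phase that comes to -115.2 kcal/mol.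

One question is left: how high is the climb? The calculation gives a barrier of 7.2 kcal/mol in electronic energy above the complex of the two partners at PBE0-D3(BJ)/def2-TZVP//B3LYP-D3(BJ)/def2-SVP in the gas phase. The blind forecast of 13.0 kcal/mol for the barrier in electronic energy above the complex of the two partners at PBE0-D3(BJ)/def2-TZVP//B3LYP-D3(BJ)/def2-SVP in the gas phase was 5.8 kcal/mol too high.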